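In `C[O:5][CH2:1][C@@H:7](C)CO>>C[O+:5]=[CH-:1].C[CH2:7]CO` the bonds to be made and broken are these: C7-H1 forms, and C1-H1 and C1-C7 break. A class means here the same pattern of bonds that form, break or change their order, between the same elements; its members are steps of two public data sets, computed anew. The reactant `C[O:5][CH2:1][C@@H:7](C)CO` is an open-chain ether alcohol, built on a chain of three carbons: C1, C7 and a hydroxymethyl carbon. C1 is a methylene carbon and bears H1, a second hydrogen, O5 and C7. O5 is the ether oxygen, with a methyl group on its other side. C7 is a stereocentre and bears C1, one hydrogen, a methyl group and the hydroxymethyl group. H1 starts on C1 and ends on C7, the two carbons of the bond that breaks. One molecule thus gives two. The fragment `[CH-:1]=[O+:5]C` holds C1, O5 and the methyl group of the ether: O5-C1 rises to a double bond, O5 carries a positive formal charge, C1 carries a negative formal charge, and C1 keeps its second hydrogen as its one remaining hydrogen. The two formal charges on this fragment cancel, and it is neutral overall. The other product, `C[CH2:7]CO`, is propanol: C7 now bears two hydrogens, the former H1 among them, beside its methyl group and the hydroxymethyl group, and it is no longer a stereocentre. The hydroxyl group and both methyl groups take part in none of the bond changes, and each reappears intact in one of the two products. At the saddle point C1, H1 and C7 form a ring of three atoms, and O5-C1 lies outside that ring. Barriers from the minimum at the reactant end of the path, in electronic energy, in the gas phase, on geometries optimised at B3LYP-D3(BJ)/def2-SVP. This step's barrier reads 82.8 kcal/mol at B3LYP/def2-SVP and 83.1 kcal/mol at B3LYP-D3(BJ)/def2-SVP, a move by +0.3 kcal/mol. Of its class 223 steps are computed alike: for them that move has a median of -0.3 kcal/mol, and eight of ten lie between -0.6 kcal/mol and +0.2 kcal/mol: this step lies over the upper end of that span. A small median move, -0.3 kcal/mol: what counts on a next step of this class computed alike is the allowance, 0.5 kcal/mol around the barrier at B3LYP/def2-SVP with the median added: it held in eight of ten or more of these steps. For this step the sum did not come within the allowance: 82.5 kcal/mol, 0.6 kcal/mol from its barrier at B3LYP-D3(BJ)/def2-SVP; with nothing added the two barriers lie 0.3 kcal/mol apart; this step is one of the 223 steps counted.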